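Here is what we have on the board: `[CH3:4][C:2]([N:7]([CH2:5][c:1]1csc(COc2ccc(cc2)C)n1)[CH2:6]C(C)C)=[O:3]`. We begin at the methyl group on the benzene ring and cross that ring to the ether oxygen, whose methylene carries us onto the thiazole ring. From C1 of that ring, the methylene C5 leads to the amide nitrogen N7, which also holds C6, the start of an isobutyl group. The third bond from N7 goes to the carbonyl carbon C2, which bears O3 and the methyl C4. C2-N7 is the bond we watch. The step is a turn around the bond from carbon to nitrogen of a tertiary amide. We follow that turn from one minimum over a saddle point to the other. Both geometries and energies stem from OrbMol v2 (a neural network potential). Before we open those results, we retell a blind forecast.

The forecaster, shown only the drawing and the motion, took C2-N7 for a partial double bond and reasoned that turning it broke the donation of the nitrogen lone pair into the carbonyl. At the saddle the lone pair was pictured in the plane of the carbonyl group, with N7 pyramidal and the axis stretched to a nearly single bond between an amine nitrogen and an acyl carbon. The forecaster started from a simple dialkyl acetamide in the gas phase, where the polar ground state gained nothing from any surrounding medium. Both nitrogen substituents were judged bulky beyond the first carbon, with the acetyl methyl C4 pressing on whichever group lay on its side, and that strain was thought partly relieved at the saddle, trimming the barrier. The thiazole ring on C5 was read as mildly electron-withdrawing, which reduced the donation and lowered the barrier further. For the two rotamers, the forecaster weighed a weak attraction between the polarised hydrogens of C5 and O3, perhaps helped by the ring, against the preference of the isobutyl group to sit away from C4. These effects were judged to cancel almost entirely, leaving the end slightly higher.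

Now we open the calculation. In the first minimum C2-N7 is 1.36 Å, at the saddle point 1.44 Å, in the second minimum 1.36 Å. For the axis at the transition state the forecast came to 1.45 Å, 0.01 Å too long. In the first minimum the sum of the three bond angles at N7 is 359°, at the transition state about 335°, in the second minimum 360°. The torsion O3-C2-N7-C5 is about -5° in the first minimum, 60° in the transition state and about 175° in the second minimum. The torsion O3-C2-N7-C6 reads -67° in the transition state, against about -170° in the first minimum and about 5° in the second minimum. At the transition state C5 and C6 straddle the carbonyl plane and lean toward O3. The group joined through C5-C1 turns as well. C2-C4 stands at 1.50 Å in the transition structure, against 1.51 Å in the first minimum and 1.51 Å in the second minimum. C2-O3 comes to 1.20 Å in the transition structure, against 1.22 Å in the first minimum and 1.22 Å in the second minimum.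

We turn from geometry to energy. Gas-phase electronic energy is meant, measured from the starting minimum, except where stated. We read off an 18.2 kcal/mol barrier in electronic energy. The path was followed from a single initial conformer. For the barrier in electronic energy the guess was 16.0 kcal/mol, 2.2 kcal/mol too low. Alongside it we write a barrier of 17.4 kcal/mol in free energy at 298 K, low modes treated after Grimme. The potential was trained to match ωB97M-V/def2-TZVPD. The board also carries a barrier of 17.0 kcal/mol in electronic energy for the way back. Only one of the two ways over the top was calculated. The step ends 1.2 kcal/mol above its start in electronic energy. In free energy at 298 K the end lies at 1.0 kcal/mol against the start. The side of O3 is held by C5 in the first minimum and by C6 in the second minimum. The guess of 0.3 kcal/mol for end minus start in electronic energy turned out 0.9 kcal/mol too low.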